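Look first at what sits on the reacting atoms in `Br[C:6]#[N+:3][O-:8].COC(=O)[C:5](NC(C)=O)=[CH2:2]>>COC(=O)[C@:5]1(NC(C)=O)[C:6](Br)=[N:3][O:8][CH2:2]1`. On the left-hand partner, C6 carries a bromine and is triply bonded to N3, and N3 carries O8. On the alkene, C5 holds two groups, the methyl ester and the acetylamino nitrogen, while C2 is a bare methylene end. So all the substitution of the alkene is on one carbon, and the carbon at the other end has only hydrogens.

Two bonds form: C6-C5 and O8-C2. C5-C2 drops to a single bond. C6-N3, drawn triple on the left, stands double on the right. C5, C6, N3, O8 and C2 are then closed into a ring, and C5 carries four different groups. As drawn, from left to right, this step is a 1,3-dipolar cycloaddition of a nitrile oxide to an alkene.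

The saddle point and the minima on both sides were optimised at B3LYP-D3(BJ)/def2-SVP, and every other level here is a single point on those structures. At the saddle point the reacting atoms form a ring of five atoms, and the ester carbonyl on C5 is s-trans. Anyone planning around a barrier from a paper has two questions here. How high is this one at the level that gave the structures? And what number does each of the other levels give for the same saddle point?

The level is B3LYP-D3(BJ)/def2-SVP in the gas phase and the energies are given in electronic energy, unless something else is named; a barrier is counted from the separated molecules. The calculation starts from a barrier of 7.6 kcal/mol in electronic energy above the separated molecules at B3LYP-D3(BJ)/def2-SVP in the gas phase. Changing the basis set brings a barrier of 9.9 kcal/mol in electronic energy above the separated molecules at B3LYP-D3(BJ)/def2-TZVP//B3LYP-D3(BJ)/def2-SVP in the gas phase. The next level gives a barrier of 10.4 kcal/mol in electronic energy above the separated molecules at PBE0-D3(BJ)/def2-TZVP//B3LYP-D3(BJ)/def2-SVP in the gas phase. After that comes a barrier of 12.5 kcal/mol in electronic energy above the separated molecules at ωB97M-V/def2-TZVP//B3LYP-D3(BJ)/def2-SVP in the gas phase. The remaining level, with its own basis set, stands at a barrier of 11.8 kcal/mol in electronic energy above the separated molecules at M06-2X/6-31G(d)//B3LYP-D3(BJ)/def2-SVP in the gas phase.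

Now the other end of the path, the product. The level of the structures has a reaction energy of -41.5 kcal/mol in electronic energy between the separate, relaxed molecules of the two sides at B3LYP-D3(BJ)/def2-SVP in the gas phase. Changing the basis set brings a reaction energy of -38.1 kcal/mol in electronic energy between the separate, relaxed molecules of the two sides at B3LYP-D3(BJ)/def2-TZVP//B3LYP-D3(BJ)/def2-SVP in the gas phase. The next level gives a reaction energy of -45.4 kcal/mol in electronic energy between the separate, relaxed molecules of the two sides at PBE0-D3(BJ)/def2-TZVP//B3LYP-D3(BJ)/def2-SVP in the gas phase. After that comes a reaction energy of -49.9 kcal/mol in electronic energy between the separate, relaxed molecules of the two sides at ωB97M-V/def2-TZVP//B3LYP-D3(BJ)/def2-SVP in the gas phase. The remaining level stands at a reaction energy of -53.0 kcal/mol in electronic energy between the separate, relaxed molecules of the two sides at M06-2X/6-31G(d)//B3LYP-D3(BJ)/def2-SVP in the gas phase.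

Back to the barrier, with each level set against the one that gave the structures. Taking them in the same order, in electronic energy in the gas phase, the change from B3LYP-D3(BJ)/def2-SVP to B3LYP-D3(BJ)/def2-TZVP//B3LYP-D3(BJ)/def2-SVP raises the barrier, counted from the separated molecules, by 2.2 kcal/mol. Next, in electronic energy in the gas phase, the change from B3LYP-D3(BJ)/def2-SVP to PBE0-D3(BJ)/def2-TZVP//B3LYP-D3(BJ)/def2-SVP raises the barrier, counted from the separated molecules, by 2.7 kcal/mol. For the third, in electronic energy in the gas phase, the change from B3LYP-D3(BJ)/def2-SVP to ωB97M-V/def2-TZVP//B3LYP-D3(BJ)/def2-SVP raises the barrier, counted from the separated molecules, by 4.9 kcal/mol. And for the last, in electronic energy in the gas phase, the change from B3LYP-D3(BJ)/def2-SVP to M06-2X/6-31G(d)//B3LYP-D3(BJ)/def2-SVP raises the barrier, counted from the separated molecules, by 4.1 kcal/mol.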